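Start with what hangs on the reacting atoms. In `CC(=O)[C:5](C)=[N+:1]=[N-:8]` the diazo carbon C5 carries a methyl group and an acetyl group, and a double bond joins it to N1, with N8 at the end of the chain. In `C[C:3](C1CC1)=[S:6]` the thiocarbonyl carbon C3 carries a methyl group and a cyclopropyl ring, and its double bond goes to S6. The product drawn from these two is `CC(=O)[C@:5]1(C)[N:1]=[N:8][C@:3](C)(C2CC2)[S:6]1`. The step drawn here, read from left to right, is a 1,3-dipolar cycloaddition of a diazo compound to a thiocarbonyl group.

Reading the drawing atom by atom, two bonds form, C5-S6 and N8-C3. The product ring holds five atoms: C5, N1, N8, C3 and S6. S6-C3 drops to a single bond. C5-N1 drops to a single bond as well. C5 and C3 each end up bonded to four different groups. At the saddle point the five atoms form a ring, and the carbonyl group on C5 is s-cis: its oxygen lies on the same side of its bond to C5 as the double bond C5-N1.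

A synthetic chemist wants one number from all this: how high is the barrier? Several questions come with that number. From where is it counted? How far does it move when the method changes and the structures stay as they are? Where does the step end up?

What follows is electronic energy at ωB97M-V/def2-TZVP on geometries from B3LYP-D3(BJ)/def2-SVP in the gas phase, with each barrier counted from the separated molecules, wherever nothing else is named. The step carries a barrier of 8.8 kcal/mol in electronic energy above the separated molecules at ωB97M-V/def2-TZVP//B3LYP-D3(BJ)/def2-SVP in the gas phase.

The two partners also form a complex, and that minimum at the reactant end of the path is a second starting point. Counted from that complex, the step carries a barrier of 14.6 kcal/mol in electronic energy above the complex of the two partners at ωB97M-V/def2-TZVP//B3LYP-D3(BJ)/def2-SVP in the gas phase. How far apart do the two starting points lie? Counted from the complex of the two partners the barrier in electronic energy at B3LYP-D3(BJ)/def2-SVP in the gas phase is 7.5 kcal/mol higher than counted from the separated molecules. The depth of the complex is no sharp number here: in a double-zeta basis close partners borrow each other's basis functions, and that lowers both the complex and the transition state by a few kcal/mol against the separated molecules.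

Now leave the structures alone and swap the method. What does the same saddle point cost then? The barrier in electronic energy above the separated molecules in the gas phase, always with the saddle point and the minima on both sides as optimised at B3LYP-D3(BJ)/def2-SVP, comes to 6.1 kcal/mol at B3LYP-D3(BJ)/def2-SVP, 10.0 kcal/mol at B3LYP-D3(BJ)/def2-TZVP, 11.0 kcal/mol at M06-2X/def2-TZVP, 9.2 kcal/mol at ωB97X-D/def2-SVP and 8.8 kcal/mol at ωB97M-V/def2-TZVP.

Each of these can be set beside the method that produced the geometries. Start with the one that touches only the basis set: with B3LYP-D3(BJ)/def2-SVP as the reference, B3LYP-D3(BJ)/def2-TZVP//B3LYP-D3(BJ)/def2-SVP gives a barrier, counted from the separated molecules, that is 3.9 kcal/mol higher, in electronic energy in the gas phase. Then comes a change of method on the same basis set: with B3LYP-D3(BJ)/def2-SVP as the reference, ωB97X-D/def2-SVP//B3LYP-D3(BJ)/def2-SVP gives a barrier, counted from the separated molecules, that is 3.1 kcal/mol higher, in electronic energy in the gas phase. The last comparison alters both: with B3LYP-D3(BJ)/def2-SVP as the reference, M06-2X/def2-TZVP//B3LYP-D3(BJ)/def2-SVP gives a barrier, counted from the separated molecules, that is 4.9 kcal/mol higher, in electronic energy in the gas phase.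

That leaves the far end of the path. The step has a -18.7 kcal/mol reaction energy in electronic energy between the minima at the two ends of the path at ωB97M-V/def2-TZVP//B3LYP-D3(BJ)/def2-SVP in the gas phase. The same step shows a -9.9 kcal/mol reaction energy in electronic energy between the minima at the two ends of the path at B3LYP-D3(BJ)/def2-SVP in the gas phase.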